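In `C/[N:3]=[C:8](C)/[CH:4]=[C:6](/C)[O:1][C:9](=O)c1ccncc1>>C[N:3](/[C:8](C)=[CH:4]\[C:6](C)=[O:1])[C:9](=O)c1ccncc1` the bond to make is N3-C9 and the bond to break is O1-C9. The step drawn here, read from left to right, is a 1,5-shift of an acyl group from oxygen to nitrogen. The two molecules are isomers, and neither carries a formal charge.

Left side: an enol ester and an imine in one chain. N3 carries a methyl group and is double-bonded to C8. C8 carries a methyl group and has a single bond to C4, which bears one hydrogen. C4 is double-bonded to C6, and C6 carries a methyl group and O1. O1 is the single-bonded oxygen of the ester, joined to C9. C9 is a carbonyl carbon: besides O1 it has its own double-bonded oxygen and a six-membered pyridine ring, attached through the ring carbon opposite the ring nitrogen.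

Right side: an amide and a ketone, linked through a carbon-carbon double bond. C9 passes from O1 to N3, which ends up with three single-bonded neighbours: its methyl group, C8 and C9. N3-C8 drops to a single bond and C8-C4 rises to a double bond. C4-C6 drops to a single bond and C6-O1 rises to a double bond. O1 is now the ketone oxygen on C6, and C9 is the carbonyl carbon of the amide.

Barriers are told in electronic energy, at B3LYP-D3(BJ)/def2-SVP; every barrier is taken from the reactant at its lowest located minimum; no structure was relaxed in a solvent model: each such model acts on the gas-phase geometries as they are. From the gas phase to a conductor-like polarizable continuum model of toluene this step's barrier goes from 5.2 kcal/mol to 3.7 kcal/mol, and the shift is -1.5 kcal/mol. Among the steps counted for the class, 155 in all, the shift of the barrier has -0.9 kcal/mol as its median and -1.5 kcal/mol to -0.2 kcal/mol as the span of eight in ten; this step belongs to those counted and lies at the lower edge of that span. When a further step of the class is taken up, the class's rule gives that step's barrier in the conductor-like model of toluene as the one in the gas phase less 0.9 kcal/mol; the margin that goes with the estimate is 0.7 kcal/mol, the farthest that the span runs from its median; the margin tells how well the one medium's barrier can stand in for the other's, nothing on the continuum model's accuracy; more than half of the median shift is margin here (0.7 kcal/mol of 0.9 kcal/mol): the direction carries to a further step, the size much less so. This step's barrier by the rule is 5.2 kcal/mol less 0.9 kcal/mol, which is 4.3 kcal/mol; in the conductor-like model of toluene the calculation finds 3.7 kcal/mol; the gap, 0.6 kcal/mol, lies inside the margin; had nothing been taken off, 1.5 kcal/mol would lie between the two.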